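`CC(=O)[C:4]#[N+:2][O-:9].C/[CH:1]=[CH:5]/C(F)(F)F`

A ring of five reacting atoms, C4, N2, O9, C5 and C1, stands at the saddle point of the reaction `CC(=O)[C:4]#[N+:2][O-:9].C/[CH:1]=[CH:5]/C(F)(F)F>>CC(=O)[C:4]1=[N:2][O:9][C@H:5](C(F)(F)F)[C@H:1]1C`. As drawn, from left to right, this step is a 1,3-dipolar cycloaddition of a nitrile oxide to an alkene.

The nitrile oxide `CC(=O)[C:4]#[N+:2][O-:9]` supplies three of these atoms. C4 is its carbon end: it bears an acetyl group and is joined to N2 by a triple bond. N2 carries the formal positive charge and has O9 as its only other neighbour. O9 is a terminal oxygen and carries the formal negative charge. The two formal charges cancel, and the molecule is neutral overall. The alkene `C/[CH:1]=[CH:5]/C(F)(F)F` supplies the other two atoms. C1 and C5 are joined by a double bond, and each bears one hydrogen. C1 also bears a methyl group and C5 a trifluoromethyl group, and these two groups are drawn trans across the double bond. The two alkene carbons differ in their substituent, and the reaction as drawn pairs the ends in one way: C4 with the methyl-bearing C1, and O9 with the trifluoromethyl-bearing C5.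

Two bonds form: C4-C1 and O9-C5. C4-N2 drops to a double bond, and C1-C5 drops to a single bond. N2-O9 is drawn as a single bond on both sides of the arrow. What is new in the product `CC(=O)[C:4]1=[N:2][O:9][C@H:5](C(F)(F)F)[C@H:1]1C` is a ring with no formal charge on any atom. C4 now bears the acetyl group, N2 and C1; C5 bears O9, the trifluoromethyl group, C1 and its hydrogen; C1 bears C4, the methyl group, C5 and its hydrogen. C1 and C5 are drawn as stereocentres.

In this class two molecules meet at the saddle point; level, geometries and harmonic frequencies: B3LYP-D3(BJ)/def2-SVP, gas phase; both barriers count from the separated molecules. Vibrations keep half a quantum each even at absolute zero: the zero-point energy; its change on the way to the saddle point goes into the barrier. A correction of +0.7 kcal/mol leads from 6.6 kcal/mol in electronic energy to 7.3 kcal/mol with zero-point energy. 1,460 reactions of the class are counted: their median correction is +0.8 kcal/mol, and four of five run from +0.2 kcal/mol to +1.2 kcal/mol. Among these reactions a correction of +0.8 kcal/mol brought the electronic barrier to the one with zero-point energy, within a margin of 0.6 kcal/mol, in at least four cases in five. This reaction's own sum, 7.4 kcal/mol, misses the computed 7.3 kcal/mol by 0.1 kcal/mol: inside the margin.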